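Bonds to make and break in `C1CC1[C:4](C1CC1)=[CH:5][CH2:1][N:8]=[N+:3]=[N-:9]>>C1CC1[C:4](C1CC1)([N:9]=[N+:3]=[N-:8])[CH:5]=[CH2:1]`: N9-C4 has to form, and N8-C1 has to break. The step drawn here, read from left to right, is a [3,3]-sigmatropic shift of an allylic azide (Winstein rearrangement). Starting material: a three-carbon chain C1, C5, C4 with the azide on C1. C1 is a methylene carbon, joined to N8 and to C5 by single bonds. C5 carries one hydrogen and is double-bonded to C4. C4 carries no hydrogen; it bears two cyclopropyl groups, each a three-membered ring joined through one of its carbons. The azide runs N8, N3, N9: N8 is the nitrogen on carbon, N3 in the middle has the formal positive charge, and N9 at the free end has the formal negative charge. In the step, C1-C5 rises to a double bond and C5-C4 drops to a single bond. New in the product: C4 bears N9, C5 and both cyclopropyl groups, C1 is a terminal methylene end with no nitrogen on it, and the formal negative charge stands on N8, now the free end of the azide. The two barriers are taken from the reactant at its lowest located minimum; one level serves throughout, B3LYP-D3(BJ)/def2-SVP in the gas phase, for geometries and harmonic frequencies too; in this class one molecule passes through the saddle point. The zero-point energy is the vibrational energy left at absolute zero; the saddle point's share less the starting point's is added to the electronic barrier. A correction of -1.6 kcal/mol leads from this step's barrier of 24.0 kcal/mol in electronic energy to 22.4 kcal/mol with zero-point energy. The class is counted over 71 steps: their median correction is -1.4 kcal/mol, and four in five of them fall between -1.6 kcal/mol and -1.1 kcal/mol; the step told here lies at the lower end of that range. A margin of 0.3 kcal/mol around the electronic barrier less 1.4 kcal/mol took in at least four in five of these steps: keep it for a further step. Here: 24.0 kcal/mol less 1.4 kcal/mol leaves 22.6 kcal/mol, against 22.4 kcal/mol computed: 0.2 kcal/mol apart, inside the margin.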